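The bonds to be made and broken can be named by their atom labels from the drawing: `CC(=O)O[C:2]1=[CH:7][S:1][C@H:3]1C>>CC(=O)O/[C:2]([CH:7]=[S:1])=[CH:3]\C`. As drawn, from left to right, this step is a four-electron ring opening of a 2H-thiete. S1-C3 breaks, and every other change falls on atom pairs already joined in the reactant. S1-C7 rises to a double bond, C2-C3 rises to a double bond, and C7-C2 drops to a single bond. The reactant is a four-membered ring of one sulfur and three carbons with one carbon-carbon double bond. In it, C2 carries an acetoxy group through its oxygen, C7 carries a hydrogen, and C3 is a stereocentre with a methyl group and a hydrogen. The product is an open-chain thioaldehyde with S1 at its end, doubly bonded to C7. C3 is now an alkene carbon, and its methyl group stands cis to the acetoxy group across C2-C3. By reaction energy is meant the difference between the reactant and the product, each at its lowest located minimum; electronic energies in the gas phase are used throughout; the two levels differ in how the energy is computed, not in the structures: the geometries are those of B3LYP-D3(BJ)/def2-SVP. This step's reaction energy reads -4.7 kcal/mol at M06-2X/def2-TZVP and -3.8 kcal/mol at ωB97M-V/def2-TZVP: the reaction energy shifts by +0.9 kcal/mol. For this class (106 counted steps), the median shift is +1.4 kcal/mol, with eight of ten between +0.6 kcal/mol and +2.1 kcal/mol; this step, one of those counted, lies inside that span. Given a further step of the class, add 1.4 kcal/mol to its reaction energy at M06-2X/def2-TZVP to estimate the one at ωB97M-V/def2-TZVP; 0.8 kcal/mol is the margin, as far as that span reaches from the median; what the margin covers is the shift's spread among the counted steps, not the error of either level; in this class the margin exceeds half of the median shift (0.8 kcal/mol against 1.4 kcal/mol): eight of ten counted steps shift the same way, by anything from +0.6 kcal/mol to +2.1 kcal/mol, so the rule gives the direction rather than the size. This step by the rule: -4.7 kcal/mol plus 1.4 kcal/mol comes to -3.3 kcal/mol; the value computed at ωB97M-V/def2-TZVP is -3.8 kcal/mol, a gap of 0.5 kcal/mol, inside the margin; taken over unchanged, the value at M06-2X/def2-TZVP would lie 0.9 kcal/mol from the one at ωB97M-V/def2-TZVP.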